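`[H]/N=[C:7](\[C:6](N)=[CH:9]/C)[CH2:4][NH2:3]`

The bonds to be made and broken, C9-H3 on one side and N3-H3 and C4-C7 on the other, are those of `[H]/N=[C:7](\[C:6](N)=[CH:9]/C)[CH2:4][NH2:3]>>[NH:3]=[CH2:4].C[CH2:9][C:6](N)=[C:7]=N`. A carbon-hydrogen bond forms, a carbon-carbon bond breaks, a hydrogen-nitrogen bond breaks, a carbon-carbon single bond becomes a double bond, a carbon-nitrogen single bond becomes a double bond and a carbon-carbon double bond becomes a single bond: this step and the other members of its class, steps that start from one molecule, taken from two public data sets and computed anew, share this pattern of bonds. Of a structure only the changing bonds, and which of them have an atom in common, decide on membership; 10 non-hydrogen atoms is the largest member's size.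

The single reactant is an open chain. C4 is a methylene carbon that carries the amino group of N3, and H3 is one of the two hydrogens on that nitrogen. C4 is joined to C7, which bears an imine nitrogen with one hydrogen of its own. C7 is joined to C6, which bears a second amino group and a double bond to C9. C9 carries one hydrogen and a methyl group. No atom bears a formal charge in any of the three species, and no ring is drawn in any of them. At the saddle point the reacting atoms N3, H3, C9, C6, C7 and C4 form a ring of six atoms. C4-N3 rises to a double bond, C7-C6 rises to a double bond and C6-C9 drops to a single bond. Two molecules result. One is methanimine, `[CH2:4]=[NH:3]`, in which N3 bears one hydrogen. The other, `C[CH2:9][C:6](N)=[C:7]=N`, is a ketenimine: C7 stands between double bonds to C6 and to its imine nitrogen, and C9 bears two hydrogens beside the methyl group, an ethyl group on C6.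

On geometries from B3LYP-D3(BJ)/def2-SVP throughout: electronic energies in the gas phase, with barriers from the minimum at the reactant end of the path. At M06-2X/def2-TZVP this step's barrier is 60.8 kcal/mol, at ωB97M-V/def2-TZVP 61.5 kcal/mol: a move by +0.7 kcal/mol. For that change the class's median is +1.4 kcal/mol over 62 steps computed alike; eight of ten lie between -0.2 kcal/mol and +2.1 kcal/mol; this step lies inside that span. The class moves by +1.4 kcal/mol in the median, by less than its allowance; on a single step the median may help or not; the barrier at ωB97M-V/def2-TZVP of a next step computed alike is estimated by its barrier at M06-2X/def2-TZVP with the class's median added, give or take 1.6 kcal/mol: eight of ten or more of the counted steps lay inside. This step's own barriers, 60.8 kcal/mol at M06-2X/def2-TZVP and 61.5 kcal/mol at ωB97M-V/def2-TZVP, differ by 0.7 kcal/mol; the sum with the median, 62.2 kcal/mol, is 0.7 kcal/mol off, within the allowance. This step belongs to the 62 steps counted.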